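`C=[CH:4][C:7](=O)/[CH:5]=[N:9]/C`

Note to self, groups first: the ketone carbon C7 sits between a vinyl group, attached through C4, and an imine carbon C5, whose nitrogen N9 carries a methyl group: `C=[CH:4][C:7](=O)/[CH:5]=[N:9]/C>>C=[CH:4][CH:5]1[N:9](C)[C:7]1=O`. The steps of one class all share one pattern of changing bonds between the same elements; in this step a carbon-carbon bond forms, a carbon-nitrogen bond forms, a carbon-carbon bond breaks and a carbon-nitrogen double bond becomes a single bond; the members are steps that start from one molecule, taken from a public data set and computed anew. Of a structure only the changing bonds, and which of them have an atom in common, decide on membership; 10 non-hydrogen atoms is the largest member's size.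

The reactant is a single open-chain molecule: a vinyl ketone whose other carbonyl neighbour is the imine carbon. C5 holds one hydrogen and is double-bonded to N9, and N9 has the methyl group as its only other substituent. C4 holds one hydrogen and ends in the terminal methylene of the vinyl group. C7 has no hydrogen, just its carbonyl oxygen, C4 and C5. The vinyl group changes its carbon: C7-C4 breaks and C5-C4 is the new bond in its place. N9 changes partner too: C7-N9 forms, and C5-N9 drops to a single bond. At the saddle point the reacting atoms form a ring of four atoms. New in the product `C=[CH:4][CH:5]1[C:7](=O)[N:9]1C` is a three-membered lactam ring of C5, N9 and C7: C5 now bears the vinyl group and one hydrogen, N9 is an amide nitrogen, and C7 is the amide carbonyl carbon.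

Electronic energies in the gas phase, barriers from the minimum at the reactant end of the path; both levels on geometries from B3LYP-D3(BJ)/def2-SVP. This step's barrier is 81.3 kcal/mol at B3LYP/def2-SVP and 80.4 kcal/mol at B3LYP-D3(BJ)/def2-SVP: it moves by -0.9 kcal/mol. In its class, 101 steps computed alike, the same change comes to -0.6 kcal/mol in the median and to between -1.7 kcal/mol and 0.0 kcal/mol in eight of ten: this step lies inside that span. The class moves by -0.6 kcal/mol in the median, by less than its allowance; on a single step the median may help or not; the barrier at B3LYP-D3(BJ)/def2-SVP of a next step computed alike is estimated by its barrier at B3LYP/def2-SVP with the class's median added, give or take 1.1 kcal/mol: eight of ten or more of the counted steps lay inside. Taken as it is, this step's barrier at B3LYP/def2-SVP misses the one at B3LYP-D3(BJ)/def2-SVP by 0.9 kcal/mol; with the median added it reads 80.7 kcal/mol and misses by 0.3 kcal/mol: within the allowance. This step is one of the 101 steps counted.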